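`CS[C:1]([O:6][C@@H:4](CC(F)(F)F)[CH2:2]C)=[S:3]>>C/[CH:2]=[CH:4]/CC(F)(F)F.CS[C:1](=[O:6])[SH:3]`

`CCOC(=O)C[C@@H:4]([CH2:2]C)[O:6][C:1](SC)=[S:3]>>CCOC(=O)C/[CH:4]=[CH:2]/C.CS[C:1](=[O:6])[SH:3]`

Read from left to right, both reactions drawn here are of one class: each is a Chugaev elimination.

One group separates the two structures: the trifluoromethyl member carries a trifluoromethyl group where the ethoxycarbonyl member carries an ethoxycarbonyl group. This group stands not on a reacting atom but on a neighbour of one: it is bonded to a methylene carbon, and that methylene carbon is bonded to C4. Each reactant is a methyl xanthate of a secondary alcohol. C4 is a stereocentre bearing O6, a hydrogen, the methylene carbon and C2, and C2 carries a methyl group and H2. O6 is bonded to C1, the thiocarbonyl carbon, which also bears S3 and a methylsulfanyl group. In both reactions, the H2-S3 bond forms, while H2-C2 and C4-O6 break. C2-C4 rises to a double bond, O6-C1 rises to a double bond, and C1-S3 drops to a single bond. At the transition state, the reacting atoms form a ring of six atoms. Each reaction gives a trans alkene, whose double bond joins C2 and C4 and which keeps the changed group on its methylene carbon. The second product is the same for both: C1 bears O6 as a carbonyl oxygen, the methylsulfanyl group and S3, which now carries the former H2.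

Each structure is the one optimised at B3LYP-D3(BJ)/def2-SVP, whatever the level of its energy; every barrier below is an electronic energy in the gas phase; the zero of both barriers is the reactant at its lowest located minimum; at 1.0 kcal/mol or less a gap counts as too close to call.

The trifluoromethyl member's barrier stands at 38.4 kcal/mol and the ethoxycarbonyl member's at 35.5 kcal/mol at B3LYP-D3(BJ)/def2-SVP, a gap of 2.9 kcal/mol with the ethoxycarbonyl member as the lower.

The trifluoromethyl member comes to a barrier of 43.1 kcal/mol at ωB97M-V/def2-TZVP, the ethoxycarbonyl member to one of 42.7 kcal/mol: the two lie 0.4 kcal/mol apart, too close to call.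

From B3LYP-D3(BJ)/def2-SVP to ωB97M-V/def2-TZVP the trifluoromethyl member's barrier moves by +4.7 kcal/mol and the ethoxycarbonyl member's by +7.2 kcal/mol; taken as the ethoxycarbonyl member's barrier less the trifluoromethyl member's, the gap is -2.9 kcal/mol at B3LYP-D3(BJ)/def2-SVP and -0.4 kcal/mol at ωB97M-V/def2-TZVP, a move of 2.5 kcal/mol.

With 118 pairs of 132 reactions of this class counted, a single barrier moves by a median of 5.8 kcal/mol, the gap of a pair by a median of 0.8 kcal/mol, signs left aside; eight of ten gaps stay within 1.5 kcal/mol; taken over the 85 pairs whose gap is called at B3LYP-D3(BJ)/def2-SVP: the same order at ωB97M-V/def2-TZVP in 64, the other order in 1, too close to call in 20; this pair is among those counted.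

Where a further pair of the class comes in, the gap at ωB97M-V/def2-TZVP is estimated as the gap at B3LYP-D3(BJ)/def2-SVP, plus or minus 1.5 kcal/mol in eight cases of ten; a barrier by itself moves by 5.8 kcal/mol in the median, at least twice as far as a gap (0.8 kcal/mol); the 1.5 kcal/mol comes from the spread of the gaps' moves and says nothing of the error of either level.

With 2.5 kcal/mol, the move of this pair's gap lies beyond the allowance of 1.5 kcal/mol; the pair's order, called at B3LYP-D3(BJ)/def2-SVP, comes too close to call at ωB97M-V/def2-TZVP.

How often such an estimate holds was counted on some computed cases of the class; for further cases it may hold less often.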